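How high is the barrier of this step, when one saddle point can be quoted as several numbers?

Let us begin with the drawing: `C/[N:4]=[CH:7]/[CH:2]=[CH:1]\[O:5][C:6](=O)c1cccc([N+](=O)[O-])c1>>C[N:4](/[CH:7]=[CH:2]\[CH:1]=[O:5])[C:6](=O)c1cccc([N+](=O)[O-])c1`. On the left, N4 carries a methyl group and is double-bonded to C7. C7 is joined to C2, C2 is double-bonded to C1, and C1 bears O5. O5 carries C6, a carbonyl carbon attached to a benzene ring with a nitro group. So N4 and C6 stand at the two ends of one chain.

The step drawn here, read from left to right, is a 1,5-shift of an acyl group from oxygen to nitrogen.

Across the step, N4-C6 forms and O5-C6 breaks. C1-O5 rises to a double bond, and C7-C2 rises to a double bond. N4-C7 drops to a single bond, and C2-C1 drops to a single bond.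

What would one expect from the structures alone? The forecaster reasoned that the nitro-bearing ring would make C6 strongly electrophilic. It thought that N4 would be only a moderate nucleophile. The forecaster expected the chain to fold into a cyclic arrangement as C6 pyramidalized, and that this would cost energy. On the energy of the step, the forecaster reasoned that an amide should be more stable than an enol ester. It argued that the aldehyde carbonyl should be a better double bond than the one it would replace. The forecaster also expected the product to gain from conjugation of the nitrogen lone pair into that carbonyl. The forecaster concluded that these gains should more than repay the lost imine double bond, and that the product should lie clearly below the reactant.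

Now for the numbers. Barriers are counted from the reactant at its lowest located minimum; unless something else is named they are given in electronic energy, in the gas phase, at ωB97M-V/def2-TZVP//B3LYP-D3(BJ)/def2-SVP. The calculation places the saddle point at a barrier of 11.8 kcal/mol in electronic energy above the reactant at its lowest located minimum at ωB97M-V/def2-TZVP//B3LYP-D3(BJ)/def2-SVP in the gas phase. The blind forecast of 24.0 kcal/mol for the barrier in electronic energy above the reactant at its lowest located minimum at ωB97M-V/def2-TZVP//B3LYP-D3(BJ)/def2-SVP in the gas phase was 12.2 kcal/mol too high.

Let us take the kinds of energy one at a time. Zero-point energy brings a barrier of 11.6 kcal/mol in electronic energy with zero-point energy above the reactant at its lowest located minimum at ωB97M-V/def2-TZVP//B3LYP-D3(BJ)/def2-SVP in the gas phase. Going from electronic energy to electronic energy with zero-point energy at B3LYP-D3(BJ)/def2-SVP in the gas phase moves the barrier, counted from the reactant at its lowest located minimum, by 0.2 kcal/mol, which counts as about the same. Enthalpy comes next, with a barrier of 10.8 kcal/mol in enthalpy above the reactant at its lowest located minimum at ωB97M-V/def2-TZVP//B3LYP-D3(BJ)/def2-SVP in the gas phase. Going from electronic energy to enthalpy at B3LYP-D3(BJ)/def2-SVP in the gas phase moves the barrier, counted from the reactant at its lowest located minimum, by 1.0 kcal/mol, which counts as about the same. Free energy then gives a barrier of 13.0 kcal/mol in free energy (harmonic, 1 atm) above the reactant at its lowest located minimum at ωB97M-V/def2-TZVP//B3LYP-D3(BJ)/def2-SVP in the gas phase. Going from electronic energy to free energy (harmonic, 1 atm) at B3LYP-D3(BJ)/def2-SVP in the gas phase raises the barrier, counted from the reactant at its lowest located minimum, by 1.2 kcal/mol. The treatment of the low modes yields a barrier of 12.6 kcal/mol in free energy (low modes after Grimme, 1 atm) above the reactant at its lowest located minimum at ωB97M-V/def2-TZVP//B3LYP-D3(BJ)/def2-SVP in the gas phase.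

The standard state of a free energy for a dissolved species is the fixed reference concentration at which every species is taken to stand. With that reference, the harmonic treatment shows a barrier of 13.0 kcal/mol in free energy (harmonic, 1 M) above the reactant at its lowest located minimum at ωB97M-V/def2-TZVP//B3LYP-D3(BJ)/def2-SVP in the gas phase. The low-mode treatment shows a barrier of 12.6 kcal/mol in free energy (low modes after Grimme, 1 M) above the reactant at its lowest located minimum at ωB97M-V/def2-TZVP//B3LYP-D3(BJ)/def2-SVP in the gas phase.

Then there is the starting point of the count. The minimum at the reactant end of the path is a starting point of its own. That count gives a barrier of 9.1 kcal/mol in electronic energy above the minimum at the reactant end of the path at ωB97M-V/def2-TZVP//B3LYP-D3(BJ)/def2-SVP in the gas phase.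

Finally, where does the step lead? The path ends with a reaction energy of -4.0 kcal/mol in electronic energy between the minima at the two ends of the path at ωB97M-V/def2-TZVP//B3LYP-D3(BJ)/def2-SVP in the gas phase. The same path shows a reaction energy of -5.7 kcal/mol in electronic energy between the minima at the two ends of the path at B3LYP-D3(BJ)/def2-SVP in the gas phase. The two sides show a reaction energy of -3.5 kcal/mol in electronic energy between the separate, relaxed molecules of the two sides at ωB97M-V/def2-TZVP//B3LYP-D3(BJ)/def2-SVP in the gas phase. The blind forecast of -14.0 kcal/mol for the reaction energy in electronic energy between the separate, relaxed molecules of the two sides at ωB97M-V/def2-TZVP//B3LYP-D3(BJ)/def2-SVP in the gas phase was 10.5 kcal/mol too low.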